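Read off the drawing `c1cc(c(OC[CH:3]=[CH2:2])[c:9]c1/C=C(/Sc1ccc(cc1)Br)C(=O)c1c(c(c(c(F)c1F)F)F)F)[N+]([O-])=O>>Brc1ccc(S/C(C(=O)c2c(F)c(F)c(c(F)c2F)F)=C/c2ccc([N+]([O-])=O)c3[c:9]2[CH2:2][CH:3]CO3)cc1`, the radical centre C9 is a ring carbon flanked by the ring carbon bearing the allyloxy group and the ring carbon bearing the substituted vinyl group. The nitro group sits on the ring carbon next to the ether carbon. C2 is the terminal methylene carbon of the allyl group, and C3 is its internal carbon, joined through a methylene group to the ether oxygen. On the right of the arrow, C2-C9 forms, C2-C3 drops to a single bond, and the radical centre is C3. In kind, the step is a closure of a six-membered ring by an aryl radical on an allyl group.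

From the structures one would expect a very reactive aryl radical and a strongly exothermic exchange of the alkene pi bond for a new sigma bond. The forecaster reasoned that the transition state should therefore be early. The forecaster argued that the short tether through the ether oxygen and the methylene group should add to the barrier. The nitro group should exert only a minor polar influence on the aryl radical. The forecaster judged that freezing the allyl rotors should add a free energy correction to the electronic barrier. The forming C2-C9 bond was expected to be long at an early transition state, with slight tightening from the ring constraint.

The calculation places C2-C9 at 2.34 Å at the saddle point, with C2-C3 measuring 1.35 Å at the transition state. The alkene carbons show a C2-C3 separation of 1.32 Å at the reactant end of the path, C2-C3 at 1.35 Å at the transition state and C2-C3 at 1.48 Å at the path's product end. The blind forecast of 2.29 Å for C2-C9 at the saddle point turned out 0.05 Å too short.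

On the height of the barrier, barriers count from the reactant-side minimum, as gas-phase free energy (298 K and 1 atm, Grimme's treatment of low modes). The neural network potential OrbMol v2 produced the energies and coordinates. The calculation gives the step a barrier of 4.8 kcal/mol. The blind guess of 8.5 kcal/mol for the barrier was 3.7 kcal/mol too high. The closed ring carries C2-C9 of length 1.51 Å at the product end of the path, and the step comes with a reaction energy of -38.6 kcal/mol, from one end of the path to the other. A single initial conformer underlies the barrier. The potential imitates ωB97M-V/def2-TZVPD.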